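Which bonds have to be made and broken, atom label by atom label, in `N#CC[N:1]=[N+:7]=[N-:2].CC[C:4]#[C:9]C(=O)OC>>CC[c:4]1[n:1](CC#N)[n:7][n:2][c:9]1C(=O)OC`?

As drawn, from left to right, this step is a 1,3-dipolar cycloaddition of an azide to an alkyne. Two bonds are made, N1-C4 and N2-C9, and each is a new link between the two molecules. No bond is cut in two: N1-N7, N7-N2 and C4-C9 each keep their two atoms and give up bond order.

Take the two molecules in turn. The first is an organic azide, a chain of three nitrogen atoms, N1, N7 and N2. N1-N7 and N7-N2 are drawn as double bonds, N7 carries the formal positive charge and N2 the formal negative charge. N1 bears the one substituent of the chain, a methylene group that carries a cyano group, so N2 is a bare terminal atom with nothing beyond N7.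

The second molecule is an internal alkyne, with C4-C9 drawn as a triple bond. Each of its two carbon atoms bears one group: C4 an ethyl group, and C9 a methyl ester group, attached through the carbonyl carbon.

The pairing as drawn is specific. The substituted nitrogen N1 meets the ethyl-bearing C4, and the terminal nitrogen N2 meets the ester-bearing C9. The opposite pairing gives a different isomer, and that isomer is not the one drawn here.

The product has a new ring of five atoms, closed by the two new bonds, and the formal charges of the azide are gone.

On geometries from B3LYP-D3(BJ)/def2-SVP throughout: electronic energies in the gas phase, with barriers from the separated molecules. From B3LYP/def2-SVP to B3LYP-D3(BJ)/def2-SVP this step's barrier goes from 19.6 kcal/mol to 12.4 kcal/mol: by -7.2 kcal/mol. That move has a median of -6.6 kcal/mol in its class (131 steps computed alike) and runs from -8.0 kcal/mol to -5.2 kcal/mol in eight of ten: this step lies inside that span. What to allow for on a next step of this class computed alike: 1.4 kcal/mol around the barrier at B3LYP/def2-SVP with the class's median added, as in eight of ten or more of these steps. For this step too the sum came within the allowance: 13.0 kcal/mol, 0.6 kcal/mol from its barrier at B3LYP-D3(BJ)/def2-SVP; with nothing added the two barriers lie 7.2 kcal/mol apart; this step is itself among the 131 steps counted.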